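`N#Cc1ccc([C:5]2=[CH:2][C@@H:7]3[CH:11]=[CH:3][C@H:4]2[CH2:8][CH2:9]3)cc1`

The structures as drawn place one substituent on the reacting skeleton, a para-cyanophenyl group on C5: `N#Cc1ccc([C:5]2=[CH:2][C@@H:7]3[CH:11]=[CH:3][C@H:4]2[CH2:8][CH2:9]3)cc1>>N#Cc1ccc(-[c:5]2[cH:2][cH:7][cH:11][cH:3][cH:4]2)cc1.[CH2:8]=[CH2:9]`.

The step drawn here, read from left to right, is a retro-Diels-Alder loss of an alkene from a bicyclooctadiene to an arene.

The reactant `N#Cc1ccc([C:5]2=[CH:2][C@@H:7]3[CH:11]=[CH:3][C@H:4]2[CH2:8][CH2:9]3)cc1` has two bridgehead carbons, C4 and C7, each bearing one hydrogen, and three two-carbon bridges run between them. One bridge is the drawn double bond C2-C5, with C5 bonded to C4 and C2 bonded to C7. The second is the drawn double bond C3-C11, with C3 bonded to C4 and C11 bonded to C7. The third is the saturated unit C8-C9, with two hydrogens on each carbon. Any two of the bridges close a six-membered ring with the bridgeheads, which makes three such rings as drawn. C5 bears the aryl group and no hydrogen, while C2, C3 and C11 each bear one hydrogen. The aryl group therefore stands directly next to the bridgehead C4, and C2 separates it from the bridgehead C7. The cyano group stands para to C5 on the aryl ring, and no bond of that ring or of the cyano group changes in this step.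

Two bonds break, C7-C9 and C4-C8: these are the two links that tie the saturated bridge to the bridgeheads. C8-C9 rises to a double bond, and C8 and C9 leave as ethene, `C=C`. The six carbons C5, C2, C7, C11, C3 and C4 make up the new benzene ring of `N#Cc1ccc(-[c:5]2[cH:2][cH:7][cH:11][cH:3][cH:4]2)cc1`. In that ring C7-C2, C7-C11, C5-C4 and C4-C3, single as drawn on the left, gain double-bond character, and C2-C5 and C3-C11, double as drawn on the left, are ring bonds of the arene. C5 still bears the aryl group, and C4 and C7 each keep their hydrogen.

In this class one molecule passes through the saddle point; level, geometries and harmonic frequencies: B3LYP-D3(BJ)/def2-SVP; an ideal gas, 298.15 K, 1 atm; barriers count from the reactant at its lowest located minimum. From electronic to Gibbs free energy a barrier adds three changes: zero-point energy, thermal enthalpy, and entropy times minus the temperature. A correction of -2.9 kcal/mol leads from 29.3 kcal/mol in electronic energy to 26.4 kcal/mol in free energy. The entropy term alone comes to -0.5 kcal/mol: a single molecule keeps its translation and nearly all its rotation on the way to the saddle point. 113 reactions counted for the class: a median correction of -3.0 kcal/mol, four in five between -3.4 kcal/mol and -2.7 kcal/mol; here it lies inside that range. What to try on a further reaction of the class: take off 3.0 kcal/mol, allow a margin of 0.4 kcal/mol; at least four cases in five stayed inside that. What the median correction gives here, 26.3 kcal/mol, misses the computed 26.4 kcal/mol by 0.1 kcal/mol: inside the margin.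

How often such an estimate holds was counted on some computed cases of the class; for further cases it may hold less often.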